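A: Take the forecaster's seat. It saw the two structures, the bonds that change, the method and the medium. It saw no energy and no geometry from the calculation.

B: Then read the structures to me.

A: The reactant is `[NH2+]=[C:5]1[O:6][N-:9][CH2:2][CH2:3]1`, a ring of five atoms. N9 carries the formal negative charge, and the exocyclic nitrogen on C5 carries the positive one. The product `N[C:5]([O:6][N:9]=[CH2:2])=[CH2:3]` is an open chain with no formal charges.

B: Which ring bond goes?

A: C2-C3 breaks. C2-N9 rises to a double bond. C5-C3 rises to a double bond as well, and the exocyclic nitrogen ends as a plain amino group.

B: How did the forecaster argue from that?

A: The forecaster pictured the lone pair on N9 pushing toward C2 while the electrons of the breaking bond slide over C3 toward C5. It reasoned that this would cancel both formal charges. The step should therefore release a lot of energy, in the forecaster's view.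

B: And the place of the saddle point?

A: The forecaster inferred from that expected energy release that the transition state would come early. It expected the breaking bond to be stretched there but still some way from severed.

B: The barrier?

A: The forecaster argued that a good push from N9 and a good pull from C5 should keep it small. It thought that a charge-separated species in this medium would need little persuasion to fall apart.

B: Now the calculation. What does the geometry look like?

A: At the saddle point the reacting atoms form a ring of five atoms, and the path runs in one stage. The optimised structures have C2-C3 at 1.54 Å at the reactant end of the path and then C2-C3 at 1.98 Å at the transition state. On that distance, the forecast of 2.05 Å for C2-C3 was 0.07 Å too long, which counts as a hit.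

B: A length alone says little about the electrons. What do you mean by bond order?

A: A convention: by bond order is meant the Wiberg bond order in the IAO basis, by charge the IAO charge, at B3LYP-D3(BJ)/def2-SVP. The breaking bond shows a bond order of 0.53 for C2-C3 at the transition state. The bond to nitrogen beside it has a bond order of 1.46 for C2-N9.

B: And the other side of the ring?

A: There the analysis yields a bond order of 1.19 for C5-C3 and a bond order of 1.28 for C5-O6.

B: Where does the charge sit?

A: The calculation finds C3 with a charge of -0.29 e at the reactant end of the path and C3 with a charge of -0.46 e at the transition state. Its former partner is C2 with a charge of -0.12 e at the reactant end of the path and C2 with a charge of -0.08 e at the transition state.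

B: How far along is the cleavage, then?

A: C2-C3 stands at 47% of its change in bond order. As to the position of the saddle point, the blind forecast that the transition state would be early does not hold: this is a central transition state.

B: Is it a proper saddle point?

A: It has a single imaginary frequency of 587i cm-1.

B: Then the energies. Under which convention?

A: Throughout, what follows is electronic energy at ωB97M-V/def2-TZVP on geometries from B3LYP-D3(BJ)/def2-SVP in the gas phase wherever nothing else is named, with each barrier counted from the minimum at the reactant end of the path. Across the whole step there is a reaction energy in electronic energy between the minima at the two ends of the path at ωB97M-V/def2-TZVP//B3LYP-D3(BJ)/def2-SVP in the gas phase that comes to -22.2 kcal/mol.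

B: And the climb?

A: The fragmentation has a barrier of 16.6 kcal/mol in electronic energy above the minimum at the reactant end of the path at ωB97M-V/def2-TZVP//B3LYP-D3(BJ)/def2-SVP in the gas phase. The blind forecast of 12.0 kcal/mol for the barrier in electronic energy above the minimum at the reactant end of the path at ωB97M-V/def2-TZVP//B3LYP-D3(BJ)/def2-SVP in the gas phase was 4.6 kcal/mol too low.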